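`CC(=O)[C:8]#[N+:3][O-:4].CC(C)N(C)[C:9]#[N:1]`

Which bonds change when the two molecules below react, and what barrier does the calculation give for the step? An acetyl group sits on C8 of the nitrile oxide `CC(=O)[C:8]#[N+:3][O-:4]`. In the nitrile `CC(C)N(C)[C:9]#[N:1]`, an amino nitrogen sits on C9, and that nitrogen carries one methyl and one isopropyl group. The reaction as drawn is `CC(=O)[C:8]#[N+:3][O-:4].CC(C)N(C)[C:9]#[N:1]>>CC(=O)[c:8]1[n:3][o:4][c:9](N(C)C(C)C)[n:1]1`. The step drawn here, read from left to right, is a 1,3-dipolar cycloaddition of a nitrile oxide to a nitrile.

In the nitrile oxide, C8, N3 and O4 form a chain. C8 is joined to N3 by a triple bond, N3 carries a formal positive charge, and O4, at the end of the chain, carries a formal negative charge. C8 bears no hydrogen, and its other neighbour is the carbonyl carbon of the acetyl group. In the nitrile, C9 is joined to N1 by a triple bond, N1 is terminal, and the other neighbour of C9 is the amino nitrogen.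

The two ends of the chain take up the two ends of the nitrile: C8-N1 forms and O4-C9 forms, so carbon meets nitrogen at one end and oxygen meets carbon at the other. C8-N3 drops from a triple to a double bond, and N1-C9 does the same. At the saddle point the reacting atoms form a ring of five atoms. The product is new in its five-membered ring, closed by those two bonds and free of formal charges: the acetyl group stays on C8, now between N3 and N1, and the amino group stays on C9, now between O4 and N1.

On geometries from B3LYP-D3(BJ)/def2-SVP throughout: electronic energies in the gas phase, with barriers from the separated molecules. 11.0 kcal/mol at B3LYP/def2-SVP, 5.6 kcal/mol at B3LYP-D3(BJ)/def2-SVP: this step's barrier moves by -5.4 kcal/mol between the two. That move has a median of -4.9 kcal/mol in its class (56 steps computed alike) and runs from -5.7 kcal/mol to -4.2 kcal/mol in eight of ten: this step lies inside that span. Add the class's median to a barrier at B3LYP/def2-SVP: in eight of ten or more of these steps the sum lay within 0.8 kcal/mol of the barrier at B3LYP-D3(BJ)/def2-SVP; on a next step of the class allow for as much. This step's own sum, 6.1 kcal/mol, misses its barrier at B3LYP-D3(BJ)/def2-SVP by 0.5 kcal/mol: within the allowance; with nothing added the two barriers lie 5.4 kcal/mol apart; this step is itself among the 56 steps counted.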